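The question: for the step `[cH:3]1[c:9](ccc([c:4]1[O:1][CH2:2][CH:6]=[CH2:10])[C@@]1(C)C(NC(=O)O1)=O)-c1ccc2c(cccc2)c1>>c1c(cc2ccccc2c1)[C:9]1[C@@H:3]([C:4](C([C@@]2(OC(=O)NC2=O)C)=CC=1)=[O:1])[CH2:10][CH:6]=[CH2:2]`, how high is the barrier, and how long are C10-C3 and C2-O1 at the transition state?

On seeing the structures the forecaster thought of one concerted shift of the allyl group from O1 to C3. The drawing shows the Claisen rearrangement of an allyl aryl ether. As drawn, C10-C3 forms and C2-O1 breaks; in the product C3 carries the allyl chain, O1-C4 and C6-C2 are double bonds, and C10-C6 is a single bond.

The forecaster reasoned that the cost would lie mainly in the partial loss of the intact benzene ring. It thought the developing carbonyl at C4 would repay that loss only weakly. The forecaster judged that the step would be clearly harder than the rearrangement of a simple aliphatic allyl vinyl ether. The substituents should change the barrier only modestly. The forecaster reasoned that the quaternary carbon next to C4 would block the other ortho position and push the allyloxy group toward C3. That should help slightly. The naphthyl group on C9 should hinder the approach of C10 a little, and it might also lend the developing dienone slight conjugative stabilization. The heterocycle should have only a small electronic effect. The forecaster concluded that these influences would largely cancel.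

For the geometry the forecaster pictured a loose and dissociative transition state. It reasoned that an endothermic step would have a late transition state, with substantial cleavage of C2-O1 and the new bond developing. It expected C2-O1 to be stretched well beyond its usual length. The forming C10-C3 bond should be somewhat longer than C2-O1, and the forecaster reasoned that the naphthyl group would keep it from shortening further.

Turning to the calculation, the scale is gas-phase electronic energy, from the minimum on the reactant side. Behind both energies and geometries stands a neural network potential, OrbMol v2. The step carries a reaction energy that comes to 8.2 kcal/mol from start to end of the path. It needs a barrier of 37.4 kcal/mol. The blind guess of 36.0 kcal/mol for the barrier lies 1.4 kcal/mol under the calculated value. One initial conformer stands behind the barrier.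

On how far the bonds have changed, GFN2-xTB yielded the bond orders, of Wiberg's kind. The saddle point shows a bond order of 0.33 for C10-C3 in the transition state and a bond order of 0.33 for C2-O1. Inside the ring it has a bond order of 1.21 for C4-C3 and a bond order of 1.24 for C3-C9. The link between O1 and C4 shows a bond order of 1.41 for O1-C4. The allyl chain shows a bond order of 1.46 for C6-C2 and a bond order of 1.48 for C10-C6.

The carbon-oxygen bond to the allyl chain shows C2-O1 at 1.43 Å at the reactant end of the path. Next comes a C2-O1 distance of 2.07 Å at the transition state. The forecast of 2.20 Å for C2-O1 is 0.13 Å longer than the calculated value.

The new carbon-carbon bond comes out with a C10-C3 separation of 1.57 Å at the path's product end. Beside it stands a C10-C3 distance of 2.18 Å in the transition state. As for the forming bond, the guess of 2.30 Å for C10-C3 is 0.12 Å longer than the calculated value. The potential was fitted to ωB97M-V/def2-TZVPD. To match DFT on steps of this kind, the energy of the saddle point was lowered by three tenths of a kcal/mol.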